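`COC(=O)C[N+:1](=[CH2:9])[O-:8].FC(F)C[C:5]#[CH:4]>>COC(=O)C[N:1]1[CH2:9][C:5](CC(F)F)=[CH:4][O:8]1`

`C1CC1[N+:1](=[CH2:9])[O-:8].FC(F)C[C:5]#[CH:4]>>FC(F)C[C:5]1=[CH:4][O:8][N:1](C2CC2)[CH2:9]1`

The two reactions drawn here belong to one class: read from left to right, each is a 1,3-dipolar cycloaddition of a nitrone to an alkyne.

The single change between the two structures is the group on N1 of the nitrone. In the (methoxycarbonyl)methyl member, N1 carries a methylene that leads on to a methyl ester; in the cyclopropyl member, N1 carries a three-membered carbon ring directly. Everything else in the drawing is shared. The nitrone has a positively charged N1, double-bonded to the methylene end C9 and single-bonded to the negatively charged O8. Its partner in both members is a terminal alkyne: C4 bears hydrogen, and C5 bears a difluoroethyl chain. Two bonds form, C9-C5 and O8-C4, and none breaks. C9-N1 drops to a single bond, and the triple bond C5-C4 becomes a double bond. The changed group sits on N1, an atom that gains no new bond, right next to C9 and O8, which each gain one. Each product is a neutral five-membered ring running N1, C9, C5, C4, O8, with the difluoroethyl chain on C5 and the varied group still on N1.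

The level and the medium stay the same throughout: B3LYP-D3(BJ)/def2-SVP, in the gas phase; one set of geometries, from B3LYP-D3(BJ)/def2-SVP, serves both kinds of energy, and the harmonic frequencies come from there too; a gap is called only where it is larger than 1.0 kcal/mol; either member's barrier starts from the separated molecules; 298.15 K and 1 atm, ideal gas, are the conditions of the free energies; two freely moving molecules have become one body at the saddle point, which trades translation and rotation for vibration, and the free energy counts this trade where the electronic energy does not. For the (methoxycarbonyl)methyl member the barrier in electronic energy is 3.6 kcal/mol, for the cyclopropyl member it is 8.3 kcal/mol; between the two lies a gap of 4.7 kcal/mol, the (methoxycarbonyl)methyl member being the lower. In free energy the calculation gives 19.1 kcal/mol for the (methoxycarbonyl)methyl member and 22.1 kcal/mol for the cyclopropyl member: the (methoxycarbonyl)methyl member has the lower barrier, by 3.0 kcal/mol. The (methoxycarbonyl)methyl member's barrier moves by +15.5 kcal/mol from electronic energy to free energy, the cyclopropyl member's by +13.8 kcal/mol; the gap, the cyclopropyl member's barrier less the (methoxycarbonyl)methyl member's, goes from +4.7 kcal/mol to +3.0 kcal/mol: a move of 1.7 kcal/mol. Taking the counted pairs of the class together, 332 pairs of 337 reactions, the sizes of the moves have these medians: 13.5 kcal/mol for a barrier, 0.4 kcal/mol for a gap; for eight of ten gaps the move is 0.9 kcal/mol or less; the order that is called in electronic energy, in 222 pairs, stands in free energy in 196, is turned round in none and is too close to call in 26; this pair is one of those counted. Turning to a further pair of the class, the gap in free energy is estimated as the gap in electronic energy, plus or minus 0.9 kcal/mol in eight cases of ten; the barriers themselves move at least twice as far: 13.5 kcal/mol in the median against 0.4 kcal/mol; what is counted is what the change of the kind of energy does to a pair's gap, not the error of the harmonic treatment. For this pair the gap's move is 1.7 kcal/mol: beyond the 0.9 kcal/mol that covers eight cases of ten; and the order stands: the lower barrier is the (methoxycarbonyl)methyl member's in electronic energy and in free energy.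

How often such an estimate holds was counted on some computed cases of the class; for further cases it may hold less often.

Outside that comparison, on the same geometries, the more reliable ωB97M-V/def2-TZVP gives electronic barriers of 10.9 kcal/mol for the (methoxycarbonyl)methyl member and 13.8 kcal/mol for the cyclopropyl member.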